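On seeing the two structures, the forecaster thought of a cycloaddition that would close a five-membered ring in one event. The dipole `C[Si](C)(C)[C:2]#[N+:8][O-:5]` carries a trimethylsilyl group on its carbon end C2, a formally positive nitrogen N8 and a formally negative oxygen O5. The alkene `[CH2:3]=[C:4](Cl)C=O` has an unsubstituted methylene end, C3, and a carbon C4 that bears both the chlorine and the formyl group. In the product `C[Si](C)(C)[C:2]1=[N:8][O:5][C@:4](Cl)(C=O)[CH2:3]1` the new bond C2-C3 forms, the new bond O5-C4 forms, and C3-C4 drops to a single bond.

The forecaster reasoned that the aldehyde and the chlorine would draw electron density out of the alkene. It reasoned further that the silyl group should act as a weak donor on the dipole. From this pairing the forecaster expected a fairly low barrier for the addition. For the geometry, the forecaster argued that the carbon-carbon contact would join the two most reactive ends and should therefore be the more developed one. The oxygen, in the forecaster's view, would have to reach a carbon that carries two substituents, so that its bond should stay long at the saddle point. Both distances were expected to remain well above their bonded values, and the forecaster concluded that the transition state would be early.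

Now the calculation, and the names it needs: partner A is `C[Si](C)(C)[C:2]#[N+:8][O-:5]`, which bears C2, O5 and N8, and partner B is `[CH2:3]=[C:4](Cl)C=O`, which bears C3 and C4. The reacting atoms form a ring of five atoms at the saddle point, with the enal in its s-cis form, and the path runs in one stage. The geometry comes before the energies. For the carbon-carbon contact the optimised structure has a C2-C3 distance of 2.01 Å at the transition state, against a C2-C3 distance of 1.51 Å at the product end of the path. The blind forecast of 2.18 Å for C2-C3 at the transition state was 0.17 Å too long. The carbon-oxygen contact is found with an O5-C4 distance of 2.42 Å, and the ring ends with an O5-C4 distance of 1.39 Å at the product end of the path. On this second length, the blind forecast of 2.45 Å for O5-C4 at the transition state was 0.03 Å too long, which counts as a hit.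

How far have the bonds themselves come? A convention is needed here: charges are IAO charges and bond orders are Wiberg bond orders in the IAO basis, at B3LYP-D3(BJ)/def2-SVP. By this measure the bond order of C2-C3 at the transition state, 0.44, is larger than that of O5-C4, 0.18. Counted against the product, C2-C3 has covered 43% of the way to its product bond order at the transition state, while O5-C4 has covered 18% of the way to its product bond order. The bonds that give way are seen in C3-C4 with a bond order of 1.48 and C2-N8 with a bond order of 2.05. For the pair of new bonds, the two forming bonds have made 30% of their change in bond order on average. As to the position of the saddle point on the path, the blind forecast that the transition state would be early holds: the transition state is early.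

The flow of charge between the molecules can be asked next. Among the frontier orbitals, the gap from the HOMO of partner A to the LUMO of partner B at B3LYP-D3(BJ)/def2-SVP, 4.6 eV, is smaller than the gap from the HOMO of partner B to the LUMO of partner A at B3LYP-D3(BJ)/def2-SVP, 7.6 eV. In the same direction, partner A has given up 0.06 e of charge at the transition state.

What does reaching this geometry cost? For the energies, the level is ωB97X-D/def2-TZVP//B3LYP-D3(BJ)/def2-SVP in the gas phase and the energies are given in electronic energy, unless something else is named; a barrier is counted from the separated molecules. Splitting the climb into the bending of each molecule and their mutual attraction shows that the 21.5 kcal/mol of electronic energy to distort partner A, the 6.6 kcal/mol of electronic energy to distort partner B and the electronic interaction energy of -18.4 kcal/mol between them add up to the barrier of 9.7 kcal/mol in electronic energy above the separated molecules at B3LYP-D3(BJ)/def2-SVP in the gas phase. The ring closure as a whole has a reaction energy in electronic energy between the separate, relaxed molecules of the two sides at ωB97X-D/def2-TZVP//B3LYP-D3(BJ)/def2-SVP in the gas phase that comes to -30.9 kcal/mol. With the energy re-evaluated on the same geometry, the computed result is a barrier of 17.1 kcal/mol in electronic energy above the separated molecules at ωB97X-D/def2-TZVP//B3LYP-D3(BJ)/def2-SVP in the gas phase. The blind forecast of 10.5 kcal/mol for the barrier in electronic energy above the separated molecules at ωB97X-D/def2-TZVP//B3LYP-D3(BJ)/def2-SVP in the gas phase was 6.6 kcal/mol too low.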